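`C[C:7](=[O:6])/[CH:9]=[CH:2]\[O:1][C:8](=O)c1ccoc1>>C/[C:7]([O:6][C:8](=O)c1ccoc1)=[CH:9]/[CH:2]=[O:1]`

`C[C:7](=[O:6])/[CH:9]=[CH:2]\[O:1][CH:8]=O>>C/[C:7]([O:6][CH:8]=O)=[CH:9]/[CH:2]=[O:1]`

Each of the two reactions drawn here, read from left to right, is a 1,5-shift of an acyl group between the two oxygens of an enol ester of a 1,3-dicarbonyl compound.

One change separates the two structures: C8 carries a 3-furyl group in the 3-furyl member and a hydrogen in the hydrogen member. The 3-furyl group is a five-membered ring with one oxygen, bound to C8 through a ring carbon. Everything else is shared. Each reactant is an enol ester: a methyl ketone with its carbonyl at C7 and O6, a carbon-carbon double bond between C9 and C2, and the enol oxygen O1 on C2. O1 carries the acyl carbon C8, which has its own carbonyl oxygen. The 3-furyl member is a furan carboxylate ester, the hydrogen member a formate ester. In both reactions O6-C8 forms and O1-C8 breaks, and C8 passes from one oxygen to the other. Along the chain, C7-C9 rises to a double bond, C2-O1 rises to a double bond, O6-C7 drops to a single bond and C9-C2 drops to a single bond. The changed group sits directly on C8, the atom that gains one bond and loses another. Each product is again an enol ester: O6 on C7 now carries the acyl group, C7 and C9 share the double bond, and C2 with O1 is a free aldehyde.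

Both levels use one set of geometries, optimised at B3LYP-D3(BJ)/def2-SVP; both members' barriers are counted from the reactant at its lowest located minimum; every barrier below is an electronic energy in the gas phase; a gap is called only where it is larger than 1.0 kcal/mol.

At B3LYP/def2-SVP one finds a barrier of 22.4 kcal/mol for the 3-furyl member and of 15.1 kcal/mol for the hydrogen member; the gap is 7.3 kcal/mol, and the lower barrier is the hydrogen member's.

The barriers at B3LYP-D3(BJ)/def2-SVP are 20.7 kcal/mol for the 3-furyl member and 14.5 kcal/mol for the hydrogen member; between the two lies a gap of 6.2 kcal/mol, the hydrogen member being the lower.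

The barriers move by -1.7 kcal/mol for the 3-furyl member and by -0.6 kcal/mol for the hydrogen member between B3LYP/def2-SVP and B3LYP-D3(BJ)/def2-SVP; taken as the hydrogen member's barrier less the 3-furyl member's, the gap is -7.3 kcal/mol at B3LYP/def2-SVP and -6.2 kcal/mol at B3LYP-D3(BJ)/def2-SVP, a move of 1.1 kcal/mol.

For the 311 pairs counted in this class, which 235 reactions make up, the same change of level moves a barrier by 0.6 kcal/mol in the median and a pair's gap by 0.2 kcal/mol, sizes without sign; eight of ten gaps move by 1.0 kcal/mol or less; 179 of the pairs have a gap that is called at B3LYP/def2-SVP: at B3LYP-D3(BJ)/def2-SVP the order is kept in 159 of these, turned round in none and too close to call in 20; the count takes in this pair too.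

When a further pair of the class is taken up, the gap at B3LYP-D3(BJ)/def2-SVP is estimated as the gap at B3LYP/def2-SVP, plus or minus 1.0 kcal/mol in eight cases of ten; a barrier by itself moves by 0.6 kcal/mol in the median, at least twice as far as a gap (0.2 kcal/mol); these numbers are on the change of level alone, not on how true either level is.

Worked on this pair: a move of 1.1 kcal/mol, beyond the allowance of 1.0 kcal/mol; and the order stands: the lower barrier is the hydrogen member's at B3LYP/def2-SVP and at B3LYP-D3(BJ)/def2-SVP.

How often such an estimate holds was counted on some computed cases of the class; for further cases it may hold less often.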